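How high is the barrier of this step, and how far does that number differ from level to level?

The ring of reacting atoms at the saddle point has six members, and the step as drawn is `C/[CH:6]=[CH:2]/[CH:3]=[CH:1]/C.O=C[CH:5]=[CH2:4]>>C[C@H:6]1[CH:2]=[CH:3][C@@H:1](C)[C@H:5](C=O)[CH2:4]1`. Walk round that ring with the labels. C6, C2, C3 and C1 are the four-carbon chain of `C/[CH:6]=[CH:2]/[CH:3]=[CH:1]/C`, and C6 and C1 each carry a methyl group. C4 and C5 are the carbon-carbon double bond of `[CH2:4]=[CH:5]C=O`, and the formyl group stands on C5. Two bonds form: C6-C4 and C1-C5. C2-C3 rises to a double bond. C6-C2, C3-C1 and C4-C5 each drop to a single bond. The product `C[C@@H]1C=C[C@H](C)C[C@H]1C=O` is a six-membered carbon ring. The step drawn here, read from left to right, is a Diels-Alder reaction.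

The saddle point is exo, and in it the carbonyl of the formyl group is s-cis to the reacting C4-C5 double bond. It was optimised at B3LYP-D3(BJ)/def2-SVP, as were the minima on both sides, and each other level is a single point on those structures. The level is B3LYP-D3(BJ)/def2-SVP in the gas phase, the energies are given in electronic energy and a barrier is counted from the separated molecules, unless something else is named.

What does each other level do to the barrier on this one set of structures? Three of the other levels keep the basis set of the geometry's own level, and one has a different basis set. Take the three in turn, beginning here: set against B3LYP-D3(BJ)/def2-SVP, B3LYP/def2-SVP//B3LYP-D3(BJ)/def2-SVP raises the barrier, counted from the separated molecules, by 10.0 kcal/mol; both barriers are in electronic energy in the gas phase. Next in line, set against B3LYP-D3(BJ)/def2-SVP, PBE0-D3(BJ)/def2-SVP//B3LYP-D3(BJ)/def2-SVP lowers the barrier, counted from the separated molecules, by 2.0 kcal/mol; both barriers are in electronic energy in the gas phase. The third of them is this one: set against B3LYP-D3(BJ)/def2-SVP, ωB97X-D/def2-SVP//B3LYP-D3(BJ)/def2-SVP raises the barrier, counted from the separated molecules, by 3.7 kcal/mol; both barriers are in electronic energy in the gas phase. The level with the other basis set closes the round: set against B3LYP-D3(BJ)/def2-SVP, M06-2X/def2-TZVP//B3LYP-D3(BJ)/def2-SVP raises the barrier, counted from the separated molecules, by 6.0 kcal/mol; both barriers are in electronic energy in the gas phase.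

How high, then, are the barriers themselves? The starting point of the comparison is a 10.5 kcal/mol barrier above the separated molecules, in electronic energy at B3LYP-D3(BJ)/def2-SVP in the gas phase. In the order just used, the calculation next has a 20.5 kcal/mol barrier above the separated molecules, in electronic energy at B3LYP/def2-SVP//B3LYP-D3(BJ)/def2-SVP in the gas phase. After it stands an 8.5 kcal/mol barrier above the separated molecules, in electronic energy at PBE0-D3(BJ)/def2-SVP//B3LYP-D3(BJ)/def2-SVP in the gas phase. Then comes a 14.2 kcal/mol barrier above the separated molecules, in electronic energy at ωB97X-D/def2-SVP//B3LYP-D3(BJ)/def2-SVP in the gas phase. The round ends with a 16.5 kcal/mol barrier above the separated molecules, in electronic energy at M06-2X/def2-TZVP//B3LYP-D3(BJ)/def2-SVP in the gas phase.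

What separates the two ends of the step, the starting molecules and the ring? The same round of levels answers this too, and it opens with a reaction energy of -40.1 kcal/mol between the separate, relaxed molecules of the two sides, in electronic energy at B3LYP-D3(BJ)/def2-SVP in the gas phase. Beside it stands a reaction energy of -30.3 kcal/mol between the separate, relaxed molecules of the two sides, in electronic energy at B3LYP/def2-SVP//B3LYP-D3(BJ)/def2-SVP in the gas phase. Next comes a reaction energy of -50.0 kcal/mol between the separate, relaxed molecules of the two sides, in electronic energy at PBE0-D3(BJ)/def2-SVP//B3LYP-D3(BJ)/def2-SVP in the gas phase. Then the calculation has a reaction energy of -48.4 kcal/mol between the separate, relaxed molecules of the two sides, in electronic energy at ωB97X-D/def2-SVP//B3LYP-D3(BJ)/def2-SVP in the gas phase. The last entry is a reaction energy of -39.9 kcal/mol between the separate, relaxed molecules of the two sides, in electronic energy at M06-2X/def2-TZVP//B3LYP-D3(BJ)/def2-SVP in the gas phase.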